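First thought on seeing the structures, `[C@@H]1([C@H](N)C[C@H](N)[C@@H](O[C@H]2O[C@H]3[C@H](C[C@H]2N)O[C@H](O[C@H]2O[C@H](CO)[C@@H](O)[C@H](O)[C@H]2O)[C@H]([C@H]3O)[N:8](C)CCC[CH2:6][Br:4])[C@@H]1O)O>>[C@@H]1([C@@H]([C@H]([C@H](O[C@@H]1CO)O[C@@H]1[C@@H]([N+:8]2([CH2:6]CCC2)C)[C@@H](O)[C@@H]2[C@H](C[C@@H](N)[C@H](O2)O[C@@H]2[C@H](C[C@@H](N)[C@H](O)[C@H]2O)N)O1)O)O)O.[Br-:4]`: N8 and the bromine-bearing C6 belong to one chain of a single molecule. The drawing shows a displacement of bromide by an amine of the same chain, which closes a ring. For my notes, N8 carries a methyl group, the chain and a ring carbon, and C6 is the terminal carbon of the chain. Two changes matter: N8-C6 forms and C6-Br4 breaks. In the product N8 carries a formal positive charge, and bromide stands apart as an anion. The new ring in the product holds five atoms.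

Now the forecast, from structures alone. The forecaster reasoned that two neutral groups would become a cation and an anion within one molecule. The forecaster argued that nothing in the gas phase would shelter that growing charge separation. The four-carbon tether should let the nitrogen lone pair reach the back of C6. The forecaster judged C6 an unhindered primary carbon and bromide a good leaving group. The hydroxyl and amino groups on the sugar rings could lean toward the departing bromide and stabilise it. The forecaster assumed that this gain might be only partial. The forecaster concluded that the tether and those groups would lower the barrier compared with small amines. The forecaster pictured C6-Br4 strongly stretched at the saddle point. The forming N8-C6 bond should be somewhat longer than in an unconstrained case, because of the tether and the stabilisation of the leaving bromide.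

Now for the calculation. Behind the energies and structures stands OrbMol v2, a neural network potential. Barriers count from the minimum at the start of the path, as gas-phase electronic energy.

How high is the climb? The computation returns a barrier of 18.8 kcal/mol. The blind guess of 20.0 kcal/mol for the barrier lies 1.2 kcal/mol over the calculated value. Overall, this step has a reaction energy that comes to -7.4 kcal/mol from start to end of the path, where the products stay together as an ion pair. The barrier is that of a single starting conformer.

Next, the geometry. For the breaking bond, the optimised structures have a C6-Br4 length of 1.97 Å in the path's first minimum and C6-Br4 at 2.49 Å in the transition structure. The guess of 2.60 Å for C6-Br4 is 0.11 Å longer than the calculated value.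

GFN2-xTB supplied the bond orders, of Wiberg's kind. The saddle point carries a C6-Br4 bond order of 0.56 in the transition state and an N8-C6 bond order of 0.30.

The forming bond comes with N8-C6 at 1.52 Å at the product end of the path and N8-C6 at 2.10 Å at the saddle. The guess of 2.10 Å for N8-C6 is exactly the calculated value. The potential imitates ωB97M-V in def2-TZVPD.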